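A: Bonds to account for, by their labels, in the drawn step: `C1CCC([C@H:1]2[N:3]=[CH:2][CH2:9]2)C1>>C1CCC(/[CH:1]=[N:3]\[CH:2]=[CH2:9])C1`. C9-C1 breaks. C9-C2 rises to a double bond. N3-C1 rises to a double bond. C2-N3 drops to a single bond.

B: Which bond forms between atoms that were unconnected?

A: None. Every pair of atoms joined on the right is joined on the left already, and the two sides are isomers. This is the ring opening of one molecule.

B: What is the ring on the left?

A: A four-membered ring: C1 is bonded to N3, N3 to C2, C2 to C9, and C9 to C1. C2-N3 is its one double bond.

B: And what stands on those atoms?

A: C1 carries one hydrogen and the cyclopentyl group, C2 carries one hydrogen, C9 carries two, and N3 carries none.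

B: Then C1 is a stereocentre in the reactant?

A: Yes, with four different neighbours: hydrogen, the cyclopentyl carbon, N3 and C9. In the product C1 has three neighbours, N3 among them, and the stereocentre is lost.

B: What does the chain on the right look like?

A: Read from the cyclopentyl group it runs C1, N3, C2, C9. N3-C1 and C9-C2 are its double bonds, the single bond C2-N3 joins them, and C9 is a methylene end. That makes one double bond on the left and two on the right.

B: Does the cyclopentyl ring take part?

A: Its five-membered ring stands on C1 on both sides of the arrow, and none of its bonds changes.

B: How high is the pass from the ring to the chain?

A: Energies are electronic, at B3LYP-D3(BJ)/def2-SVP; the barrier is counted from the minimum at the reactant end of the path; each number in a solvent rests on single points at the gas-phase geometries and is set against the gas phase; 0.5 kcal/mol or less counts as about the same.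

B: In the calculation this ring opening has a barrier of 36.6 kcal/mol in the gas phase.

A: In acetonitrile the conductor-like model raises the barrier by 0.3 kcal/mol and SMD raises it by 1.0 kcal/mol: the first counts as about the same as in the gas phase.

B: In toluene the conductor-like model raises the barrier by 0.2 kcal/mol and SMD raises it by 0.8 kcal/mol: the first counts as about the same as in the gas phase.

A: Between the two solvents in the conductor-like model the barrier differs by 0.1 kcal/mol, which counts as about the same.

B: Charges are IAO charges.

A: C1, N3, C2 and C9 are the labelled atoms, all of them in the ring of the reactant, and at them C9-C1 breaks, C9-C2 rises to a double bond, N3-C1 rises to a double bond and C2-N3 drops to a single bond.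

B: The labelled atoms bear about as much charge, whatever its sign, at the transition state as at the reactant end of the path.

A: Take 100 steps computed alike whose labelled atoms bear about as much charge, signs aside, at the transition state: acetonitrile in the conductor-like model lowers the barrier in 51 of them, leaves it about the same in 33 and raises it in 16; this step is among the 33 with about the same barrier; in SMD acetonitrile raises this step's barrier.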